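In the reaction as drawn, `CC(=O)/[CH:7]=[N+:8](/C)[CH2-:6].NC(=O)[CH:3]=[CH2:1]>>CC(=O)[C@H:7]1[N:8](C)[CH2:6][C@H:3](C(N)=O)[CH2:1]1`, an acetyl group sits on one end of the dipole and a primary amide group on the inner carbon of the alkene. The step drawn here, read from left to right, is a 1,3-dipolar cycloaddition of an azomethine ylide to an alkene.

The ylide is a chain of three atoms: C7, N8 and C6. C7 is a methine carbon: it carries one hydrogen and the acetyl group, whose carbonyl carbon is bonded directly to it, and it is joined by a double bond to N8. N8 bears the formal positive charge and a methyl group. C6 is a methylene end with the formal negative charge, a single bond to N8 and two hydrogens. The alkene partner is a neutral molecule with a terminal double bond, C1-C3. C1 is a methylene end with two hydrogens; C3 carries one hydrogen and the carbonyl carbon of the amide group, whose nitrogen bears two hydrogens. Two bonds form in this step, and each joins an end of the dipole to an end of the alkene: C7-C1 links the acetyl-bearing carbon to the methylene end of the alkene, and C6-C3 links the methylene end of the dipole to the amide-bearing carbon. C1-C3 drops to a single bond. The double bond at N8 is a single bond in the product, and both formal charges are gone. New in the product is a neutral five-membered ring of four carbons and one nitrogen, with the methyl group on that nitrogen, the acetyl group on C7 and the amide group on C3, each of these two ring carbons drawn as a stereocentre with one hydrogen.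

Counted from the complex of the two partners: electronic energies, gas phase, geometries from B3LYP-D3(BJ)/def2-SVP throughout. From the separated molecules this step's barrier at B3LYP/def2-SVP reads 3.3 kcal/mol; they first bind to a complex 3.7 kcal/mol below them, and from that complex the barriers here are counted. Keep basis-set superposition in mind: with a double-zeta basis, partners that sit close use each other's basis functions, so the complex and the saddle point both come out a few kcal/mol too low relative to the separated molecules. 7.0 kcal/mol at B3LYP/def2-SVP, 5.2 kcal/mol at B3LYP-D3(BJ)/def2-SVP: this step's barrier moves by -1.8 kcal/mol between the two. The class's own record, 308 steps computed alike: a median move of -2.1 kcal/mol, eight of ten from -3.2 kcal/mol to -1.3 kcal/mol: this step lies inside that span. The barrier at B3LYP/def2-SVP with the class's median added came within 1.1 kcal/mol of the barrier at B3LYP-D3(BJ)/def2-SVP in eight of ten or more of these steps: allow for as much on a next step of the class. This step's own sum, 4.9 kcal/mol, misses its barrier at B3LYP-D3(BJ)/def2-SVP by 0.3 kcal/mol: within the allowance; without the median added the miss is 1.8 kcal/mol; this step is one of the 308 steps counted.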